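The bonds that have to be made and broken are read from the labelled reaction `O=[C:1]1[C@H:8]2C[C@H](c3ccco3)[C@H:4]([CH:9]=[CH:2]2)[O:5]1>>O=[C:1]=[O:5].c1coc([C@H]2C[CH:8]=[CH:2][CH:9]=[CH:4]2)c1`. The step drawn here, read from left to right, is a retro-Diels-Alder loss of carbon dioxide from the bicyclic adduct of a 2-pyrone and an alkene. Two bonds break: C8-C1 and C4-O5. No bond joins two atoms that stand apart in the reactant; what is new on the product side are double bonds between atoms that were already neighbours. The reactant, `O=[C:1]1[O:5][C@H:4]2[CH:9]=[CH:2][C@@H:8]1C[C@@H]2c1ccco1`, is a bicyclic lactone in which three bridges of two atoms each link the ring-junction carbons C8 and C4. One bridge is the ester unit, with the carbonyl carbon C1 attached to C8 and the ring oxygen O5 attached to C4. The second is the carbon-carbon double bond C2-C9. The third is a methylene carbon on the side of C8 and, on the side of C4, a carbon that bears a furan ring through the ring position next to the furan oxygen. The products are carbon dioxide, `O=[C:1]=[O:5]`, built from C1, O5 and the carbonyl oxygen, and the diene `[CH:2]1=[CH:8]C[C@H](c2ccco2)[CH:4]=[CH:9]1`. In carbon dioxide, O5-C1 rises to a double bond. In the six-membered carbocycle, C8-C2 rises to a double bond, C9-C4 rises to a double bond, and C2-C9 drops to a single bond. The energies are electronic, in the gas phase; each reaction energy is taken between the separate, relaxed molecules of the two sides; the two levels differ in how the energy is computed, not in the structures: the geometries are those of B3LYP-D3(BJ)/def2-SVP. From B3LYP/def2-SVP to B3LYP-D3(BJ)/def2-SVP this step's reaction energy goes from -8.3 kcal/mol to -3.0 kcal/mol; that is a shift of +5.3 kcal/mol. Within the class, over 384 counted steps, shifts run from +5.5 kcal/mol to +7.2 kcal/mol in eight cases of ten, with a median of +6.2 kcal/mol; this step, one of those counted, lies under that span. As to a further step of the class, the estimate of the reaction energy at B3LYP-D3(BJ)/def2-SVP is the value at B3LYP/def2-SVP plus 6.2 kcal/mol, usually to within 1.0 kcal/mol (how far that span reaches from its median); what the margin covers is the shift's spread among the counted steps, not the error of either level. Applied to this step, the rule turns -8.3 kcal/mol into -2.1 kcal/mol (plus 6.2 kcal/mol); the value computed at B3LYP-D3(BJ)/def2-SVP is -3.0 kcal/mol; the two values lie 0.9 kcal/mol apart, inside the margin; since the margin is the span's longer side, a step beyond the end nearer the median can still lie inside it.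

How often such an estimate holds was counted on some computed cases of the class; for further cases it may hold less often.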